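`c1ccc(O[C:7]([O:3][CH2:8][CH:4]=[CH2:1])=[CH2:2])cc1`

Two bonds have to be made and broken here: C2-C1 forms and O3-C8 breaks. In the same step C7-O3 rises to a double bond, C8-C4 rises to a double bond, C2-C7 drops to a single bond and C4-C1 drops to a single bond.

The starting material is `C=CCOC(=C)Oc1ccccc1`, or with its reacting atoms labelled, `c1ccc(O[C:7]([O:3][CH2:8][CH:4]=[CH2:1])=[CH2:2])cc1`. Go through it from the middle outward, as you would on a drawing. The central carbon is C7. It carries three groups: a methylene end, C2, joined to it by a double bond; a phenoxy group; and the oxygen O3. From O3 a chain of three carbons runs out. C8 is a methylene joined to O3, C4 bears one hydrogen, and C1 is a methylene end, double-bonded to C4. Apart from hydrogens, nothing else sits on C2, C8, C4 or C1. The phenoxy group on C7 is the one substituent next to the reacting atoms, and its benzene ring has six carbons.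

At the saddle point the reacting atoms C2, C7, O3, C8, C4 and C1 form a ring of six atoms, in a chair shape.

The product is `C=CCCC(=O)Oc1ccccc1`, labelled `c1ccc(O[C:7](=[O:3])[CH2:2][CH2:1][CH:4]=[CH2:8])cc1`, a phenyl ester. The phenoxy group is still on C7, which is now the carbonyl carbon, and O3 is its carbonyl oxygen. C2 is now a methylene next to the carbonyl carbon, and it is joined to C1, also a methylene. C4 bears its one hydrogen as before, and C8 has become the methylene end of the double bond at the far end of the chain. The old oxygen link in the middle of the molecule has gone, and an open carbon chain with an alkene at its tip has taken its place.

As drawn, this reaction is a Claisen-type [3,3]-sigmatropic rearrangement of an allyl vinyl or allyl aryl ether, sulfide or amine; a card of that class is counted over 43 such reactions that we have computed ourselves, each with a path that joins its two ends; all of them are computed here along the path that passes through a chair-shaped saddle point, and start from an allyl vinyl ether with at most one group, at position 2. At ωB97M-V/def2-TZVP//B3LYP-D3(BJ)/def2-SVP in the gas phase, all energies are electronic; a barrier counts from the minimum at the reactant end of the path. The card's median barrier is 26.8 kcal/mol, and eight of ten of its barriers lie between 22.2 kcal/mol and 31.2 kcal/mol. With each member left out in turn, the median of the others misses its barrier by 2.3 kcal/mol on the mean and comes within two kcal/mol for 60% of them. The card's estimate for this reaction, made without it, comes to 26.9 kcal/mol. The barrier from the calculation itself is 23.5 kcal/mol. That lies inside the span of the card's middle eight tenths. The estimate missed by 3.4 kcal/mol, too high; that is larger than the card's mean error of 2.3 kcal/mol. At the saddle point, for C2-C1 eight of ten of the card's reactions have 2.31 Å to 2.45 Å, the card estimates 2.34 Å, and the calculation gives 2.46 Å; for O3-C8 eight of ten of the card's reactions have 1.86 Å to 1.91 Å, the card estimates 1.88 Å, and the calculation gives 1.87 Å. The saddle point is early, judged by how far the bond changes have come.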